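Looking at `C[C:8](C)=[S+:7][O-:9].FC(F)(F)c1ccc([C:3]#[CH:1])cc1>>C[C:8]1(C)[S:7][O:9][C:3](c2ccc(C(F)(F)F)cc2)=[CH:1]1`, the forecaster pictured a dipole running over C8, S7 and O9. The step drawn here, read from left to right, is a 1,3-dipolar cycloaddition of a sulfine (a thiocarbonyl oxide) to an alkyne. Partner A is `C[C:8](C)=[S+:7][O-:9]`, which bears S7, C8 and O9, and partner B is `[CH:1]#[C:3]c1ccc(C(F)(F)F)cc1`, which bears C1 and C3.

What the drawing gives for free: formal plus on S7, formal minus on O9, two methyl groups on C8. C1 is the terminal alkyne carbon. C3 carries the aryl ring, and that ring bears a trifluoromethyl group. C8-C1 and O9-C3 are the two new bonds, and they close a five-membered ring of C8, S7, O9, C3 and C1. C8-S7 drops to a single bond, and C1-C3 ends up as the ring double bond.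

Now the forecaster's reasoning, kept short. The forecaster reasoned that the sulfine carbon would be the more nucleophilic end. It expected attack of C8 on C1 to push electron density onto C3, where the aryl ring should stabilize it. The forecaster concluded that C8-C1 would be the more advanced bond, with O9-C3 noticeably longer. The forecaster thought that the two methyl groups on C8 would keep C8-C1 from getting very short.

For the height of the barrier, the forecaster judged a sulfine to be a moderate dipole. It thought that an alkyne would react less readily than an alkene because its linear geometry would have to bend. The forecaster argued that a clearly exothermic reaction would pull the saddle toward the reactant side. Balancing these, the forecaster expected a barrier set by both effects. The transition state should be central, with both forming bonds still short of their product lengths.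

Now the calculation, geometry to begin with. The saddle point comes with a single imaginary frequency of 410i cm-1. The path has a single stage. The optimised structure has a C8-C1 distance of 2.06 Å at the transition state. The forecast of 2.22 Å for C8-C1 is 0.16 Å longer than the calculated value. Turning to the carbon-oxygen bond, the same structure has an O9-C3 distance of 2.47 Å. The forecast of 2.40 Å for O9-C3 is 0.07 Å shorter than the calculated value and counts as a hit. For reference, the product end of the path has a C8-C1 distance of 1.51 Å at the product end of the path and an O9-C3 distance of 1.36 Å.

Next question: how far have the bonds come at the saddle point? Here by bond order is meant the Wiberg bond order in the IAO basis, by charge the IAO charge, at B3LYP-D3(BJ)/def2-SVP. The two new bonds stand at a C8-C1 bond order of 0.42 at the transition state and an O9-C3 bond order of 0.18. The three older bonds in the ring stand at a C8-S7 bond order of 1.23, a C1-C3 bond order of 2.42 and an S7-O9 bond order of 1.19. As for progress, C8-C1 has covered 42% of the way to its product bond order, and O9-C3 has covered 17% of the way to its product bond order. Over both, the two forming bonds have made 30% of their change in bond order on average. The motion across the saddle has its own split: C8-C1 makes up 83% of the stretching of the two forming bonds in the imaginary mode, and O9-C3 makes up 17% of the stretching of the two forming bonds in the imaginary mode. The blind forecast that the transition state would be central does not hold: this is an early transition state.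

Then the energies. Worth fixing the convention here: energies are given in electronic energy at ωB97M-V/def2-TZVP//B3LYP-D3(BJ)/def2-SVP in the gas phase, unless something else is named, and a barrier is counted from the separated molecules. The step as drawn comes with a reaction energy in electronic energy between the separate, relaxed molecules of the two sides at ωB97M-V/def2-TZVP//B3LYP-D3(BJ)/def2-SVP in the gas phase that comes to -48.8 kcal/mol. On the frontier orbitals, the gap from the HOMO of partner B to the LUMO of partner A at B3LYP-D3(BJ)/def2-SVP, 5.2 eV, is larger than the gap from the HOMO of partner A to the LUMO of partner B at B3LYP-D3(BJ)/def2-SVP, 4.7 eV. Taking the saddle point apart into its two partners, the 15.9 kcal/mol of electronic energy to distort partner A, the 8.7 kcal/mol of electronic energy to distort partner B and the electronic interaction energy of -11.8 kcal/mol between them add up to the barrier of 12.8 kcal/mol in electronic energy above the separated molecules at B3LYP-D3(BJ)/def2-SVP in the gas phase. Between the partners, the electronic distortion energy of partner A at B3LYP-D3(BJ)/def2-SVP in the gas phase, 15.9 kcal/mol, is larger than that of partner B, 8.7 kcal/mol. The number to keep for this step is a barrier of 23.3 kcal/mol in electronic energy above the separated molecules at ωB97M-V/def2-TZVP//B3LYP-D3(BJ)/def2-SVP in the gas phase. The blind forecast of 21.0 kcal/mol for the barrier in electronic energy above the separated molecules at ωB97M-V/def2-TZVP//B3LYP-D3(BJ)/def2-SVP in the gas phase lies 2.3 kcal/mol under the calculated value.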